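We begin with what the forecaster has in front of it: the two structures, the bonds that change, the level, the medium and the question asked. It has no number from the calculation. Let us put the same drawing on the board: `F[C:2]F.COC(=O)[C:6](F)=[CH2:5]>>COC(=O)[C@:6]1(F)[C:2](F)(F)[CH2:5]1`. The step drawn here, read from left to right, is an addition of a singlet carbene to an alkene (cyclopropanation). Partner A is `F[C:2]F`, which bears C2, and partner B is `[CH2:5]=[C:6](F)C(=O)OC`, which bears C5 and C6.

Now we read the drawing slowly, the way anyone at this board can. C2 carries two fluorines. C5 is the methylene end of the double bond, and C6 carries a fluorine and the ester group. Two bonds form, C2-C5 and C2-C6, and C5-C6 drops to a single bond. The product is a three-membered ring bearing three fluorines.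

From here on we follow the forecaster. The forecaster reasoned that the two fluorines would stabilize the carbene by donating into its empty orbital. It reasoned that the filled lone pair of the carbene would push into the empty orbital of the alkene, and it expected that orbital to be concentrated on C5. The forecaster judged C6 to be the less accepting end of the alkene. The carbene should therefore lean toward C5 and approach on a tilted path. The forecaster expected an early transition state, with C2-C5 the shorter of the two forming bonds and C2-C6 still long. The forecaster argued that both partners would be stabilized and that the carbene would meet the alkene without a strong donor-acceptor match, and it inferred its barrier from that.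

Now we turn to the calculation. Its transition state is s-cis, with the oxygen of the carbonyl group on C6 on the same side of its bond to C6 as the double bond C5-C6. The saddle point has a single imaginary frequency of 348i cm-1, and the path has a single stage.

Let us look at the methylene end. The optimised structure has C2-C5 measuring 2.01 Å at the transition state. The forecast of 2.08 Å for C2-C5 was 0.07 Å too long, which counts as a hit. Over on the other carbon of the alkene we find C2-C6 measuring 2.62 Å. The forecast of 2.52 Å for C2-C6 was 0.10 Å too short, which counts as a hit. For scale, we put up C2-C5 measuring 1.48 Å at the product end of the path, next to C2-C6 measuring 1.51 Å. We can also watch the atoms move across the saddle point. C2-C5 makes up 76% of the stretching of the two forming bonds in the imaginary mode, and C2-C6 makes up 24% of the stretching of the two forming bonds in the imaginary mode.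

How far have the bonds come? Charges are IAO charges and bond orders are Wiberg bond orders in the IAO basis, at B3LYP-D3(BJ)/def2-SVP. The three bonds in play show a bond order of 0.42 for C2-C5 at the transition state, a bond order of 0.26 for C2-C6 and a bond order of 1.48 for C5-C6. C2-C5 has made 42% of its change in bond order, and C2-C6 has made 29% of its change in bond order. The two forming bonds have made 36% of their change in bond order on average, and the structure has a synchronicity of 0.82 at the transition state. On the look of the transition state, the blind forecast that the transition state would be early holds: the transition state is early.

What do the atoms carry along the way? For the carbene carbon we set a charge of 0.34 e on C2 at the reactant end of the path beside a charge of 0.35 e on C2 at the transition state. At the methylene end the pair is a charge of -0.29 e on C5 at the reactant end of the path and a charge of -0.27 e on C5 at the transition state. The remaining alkene carbon has a charge of 0.23 e on C6 at the reactant end of the path and a charge of 0.24 e on C6 at the transition state.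

Next we write down the frontier orbitals. The carbene contributes the HOMO of partner A at -8.2 eV at B3LYP-D3(BJ)/def2-SVP and the LUMO of partner A at -2.4 eV at B3LYP-D3(BJ)/def2-SVP. The alkene contributes the HOMO of partner B at -7.6 eV at B3LYP-D3(BJ)/def2-SVP and the LUMO of partner B at -1.5 eV at B3LYP-D3(BJ)/def2-SVP. Pairing them across the two molecules, the gap from the HOMO of partner A to the LUMO of partner B at B3LYP-D3(BJ)/def2-SVP, 6.7 eV, is larger than the gap from the HOMO of partner B to the LUMO of partner A at B3LYP-D3(BJ)/def2-SVP, 5.2 eV.

Now the energies. Energies are given in enthalpy at PBE0-D3(BJ)/def2-TZVP//B3LYP-D3(BJ)/def2-SVP in the gas phase, unless something else is named, and a barrier is counted from the separated molecules. We begin with the price of reshaping the partners: the electronic distortion energy of partner B at B3LYP-D3(BJ)/def2-SVP in the gas phase, 4.0 kcal/mol, is larger than that of partner A, 0.5 kcal/mol. Between the two we find an electronic interaction energy of -2.7 kcal/mol between the two distorted partners at the transition state at B3LYP-D3(BJ)/def2-SVP in the gas phase. For the step as a whole, the calculation gives a reaction energy in enthalpy between the separate, relaxed molecules of the two sides at PBE0-D3(BJ)/def2-TZVP//B3LYP-D3(BJ)/def2-SVP in the gas phase that comes to -47.5 kcal/mol. What remains is the height of the climb, and here we write down a barrier in enthalpy above the separated molecules at PBE0-D3(BJ)/def2-TZVP//B3LYP-D3(BJ)/def2-SVP in the gas phase that comes to 3.1 kcal/mol. The blind forecast of 12.5 kcal/mol for the barrier in enthalpy above the separated molecules at PBE0-D3(BJ)/def2-TZVP//B3LYP-D3(BJ)/def2-SVP in the gas phase was 9.4 kcal/mol too high.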